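Can you walk me through this step bond by bond, and tell me how high its barrier is?

Gladly; start with the drawing: `COC(=O)[C@:4]12CC(C)(C)[C@H:8]([CH:5]=[CH:6]1)[O:9][C:3]2=O>>COC(=O)[C:4]1=[CH:6][CH:5]=[CH:8]C(C)(C)C1.O=[C:3]=[O:9]`. C4 carries the methyl ester group, and it is bonded to C3, the carbonyl carbon of the lactone bridge, to C6 of the ring double bond, and to a methylene carbon. C8 carries one hydrogen and O9, the other end of that bridge, and it is bonded to C5 of the ring double bond and to the carbon with the two methyl groups. C3 and O9 are bonded to each other, and C3 bears a carbonyl oxygen, so the bridge holds all three atoms of carbon dioxide. Two bonds must break, C4-C3 and C8-O9. In the drawn product C4-C6 rises to a double bond, C5-C8 rises to a double bond, C6-C5 drops to a single bond, and O9-C3 rises to a double bond. The step drawn here, read from left to right, is a retro-Diels-Alder loss of carbon dioxide from the bicyclic adduct of a 2-pyrone and an alkene.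

A blind forecaster reasoned that two strong sigma bonds would have to loosen in a single event. It expected the ester on C4 to take a little off the barrier, since that group should become conjugated with the new diene. It expected C4-C3 to run ahead of C8-O9, because the ester should stabilise negative charge building at C4 and O9 should stabilise acyl-type positive character at C3. The forecaster reasoned that breaking C8-O9 early would place charge on a carbon that the ester could not help. It expected a transition state roughly midway, since the reaction should be strongly exothermic with the gas free and the diene conjugated. It expected a single stage too, with no intermediate and no shoulder.

Now to the calculation. What follows is electronic energy at B3LYP-D3(BJ)/def2-SVP in the gas phase wherever nothing else is named, with each barrier counted from the minimum at the reactant end of the path. The charges are IAO charges and the bond orders are of Wiberg's kind, in the IAO basis.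

Take C4-C3 and C8-O9 as the two bonds to watch: at 26% of the stretch of the path in which the bonds change the electronic energy at B3LYP-D3(BJ)/def2-SVP in the gas phase is 21.2 kcal/mol above the minimum at the reactant end of the path, with C4-C3 at 1.62 Å (bond order 0.81), C8-O9 at 1.90 Å (0.61).

Where does the transition state lie? The transition state comes at 51% of the stretch of the path in which the bonds change. The blind forecast that the transition state would be central holds: the two breaking bonds have made 55% of their change in bond order at the transition state, on average: by that measure (under 40% early, over 60% late) it is central; where it lies on the way, in per cent of the stretch, is another measure.

How high is the barrier? The calculation arrives at a 36.2 kcal/mol barrier in electronic energy above the minimum at the reactant end of the path at ωB97M-V/def2-TZVP//B3LYP-D3(BJ)/def2-SVP in the gas phase. The path's own figure is a 29.3 kcal/mol barrier in electronic energy above the minimum at the reactant end of the path at B3LYP-D3(BJ)/def2-SVP in the gas phase. The blind forecast of 32.0 kcal/mol for the barrier in electronic energy above the minimum at the reactant end of the path at B3LYP-D3(BJ)/def2-SVP in the gas phase was 2.7 kcal/mol too high.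

Do the two bonds change together or one after the other? The blind forecast that C4-C3 would change before C8-O9 along the path does not hold: along the path C4-C3 lags behind C8-O9. C4-C3 is half changed at 57% of the stretch of the path in which the bonds change, and C8-O9 is half changed at 39% of that stretch. The blind forecast that the path would run in one stage holds: the path has a single stage.

Beyond the saddle, the bonds to read are again C4-C3 and C8-O9: at 77% of the stretch of the path in which the bonds change the electronic energy at B3LYP-D3(BJ)/def2-SVP in the gas phase is 20.1 kcal/mol above the minimum at the reactant end of the path, with C4-C3 at 2.16 Å (bond order 0.20), C8-O9 at 2.30 Å (0.08). At 77% of that stretch the path is not yet at its end: the energy there lies 33.5 kcal/mol above the minimum at the product end of the path. The whole step carries a reaction energy in electronic energy between the minima at the two ends of the path at B3LYP-D3(BJ)/def2-SVP in the gas phase that comes to -13.4 kcal/mol.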